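When `CC[C:2]#[N+:6][N-:7]C` adds across the triple bond of `CCO[C:1]#[CH:3]`, which carbon of that triple bond ends up bonded to nitrogen?

One molecule carries an ethyl group on C2 and a methyl group on N7, with N6 between them. The other carries an ethoxy group on C1 and a hydrogen on C3. The chain C2, N6, N7 has two ends and the triple bond has two carbons, so two new bonds form and a ring of five atoms closes. As drawn, no bond breaks in either direction, and N6 stays bonded to N7.

Two pairings are open. The substituted carbon at nitrogen path is drawn as `CC[C:2]#[N+:6][N-:7]C.CCO[C:1]#[CH:3]>>CCO[c:1]1[n:7](C)[n:6][c:2](CC)[cH:3]1`: C2-C3 forms and N7-C1 forms. Its product is `CCO[c:1]1[cH:3][c:2](CC)[n:6][n:7]1C`, whose ring runs C1, N7, N6, C2, C3, and there the ethoxy group stands on the ring carbon bonded to the methyl-bearing N7. The substituted carbon at carbon path is drawn as `CC[C:2]#[N+:6][N-:7]C.CCO[C:1]#[CH:3]>>CCO[c:1]1[c:2](CC)[n:6][n:7](C)[cH:3]1`: C2-C1 forms and N7-C3 forms. Its product is `CCO[c:1]1[cH:3][n:7](C)[n:6][c:2]1CC`, whose ring runs C1, C2, N6, N7, C3, and there the ethoxy-bearing carbon is bonded to the ethyl-bearing C2.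

What do the two saddle points look like, how high do they stand, and what separates them? And what do the two products show?

Consider the substituted carbon at nitrogen path, where the reacting atoms form a ring of five at the saddle point. The optimised structure has lengths of 2.49 Å for C2-C3 and 2.33 Å for N7-C1 at the transition state of the substituted carbon at nitrogen path. For the progress of these forming bonds, by bond order is meant the Wiberg bond order in the IAO basis, at B3LYP-D3(BJ)/def2-SVP. In the calculation, the two forming bonds have made 14% of their change in bond order on average at the transition state of the substituted carbon at nitrogen path.

The other pairing has a saddle point of its own, and the optimised structure there has lengths of 2.29 Å for C2-C1 and 2.56 Å for N7-C3 at the transition state of the substituted carbon at carbon path. Measured in the same way, the two forming bonds have made 15% of their change in bond order on average.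

How high do the two saddle points stand? For the energies of this discussion, here the level is ωB97M-V/def2-TZVP//B3LYP-D3(BJ)/def2-SVP in the gas phase, energies are told in electronic energy and a barrier is measured from the separated molecules, save where something else is named. With both paths starting from the same two molecules, the calculation shows that the barrier in electronic energy above the separated molecules at ωB97M-V/def2-TZVP//B3LYP-D3(BJ)/def2-SVP in the gas phase on the substituted carbon at carbon path, 7.1 kcal/mol, and that on the substituted carbon at nitrogen path, 7.1 kcal/mol, are about the same. Stated as a gap, the barrier in electronic energy above the separated molecules at ωB97M-V/def2-TZVP//B3LYP-D3(BJ)/def2-SVP in the gas phase of the substituted carbon at nitrogen path and that of the substituted carbon at carbon path lie 0.0 kcal/mol apart, which counts as about the same. On these computed barriers, the substituted carbon at carbon path and the substituted carbon at nitrogen path lie too close to name a winner.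

What, then, can be said of the two transition states side by side? One question concerns the timing of the two new bonds within each path. Here at the transition state of the substituted carbon at nitrogen path, N7-C1 and C2-C3 are about equally far along, and at the transition state of the substituted carbon at carbon path, C2-C1 and N7-C3 are about equally far along. A second measure of that timing is the synchronicity, and the synchronicity at the transition state of the substituted carbon at carbon path, 0.87, is smaller than that at the transition state of the substituted carbon at nitrogen path, 0.97.

Where do the saddle points stand along their paths? The transition state is early in both paths.

The two products differ in where the ethoxy group stands on the ring, and the reaction energy in electronic energy between the separate, relaxed molecules of the two sides at ωB97M-V/def2-TZVP//B3LYP-D3(BJ)/def2-SVP in the gas phase on the substituted carbon at nitrogen path, -120.6 kcal/mol, is lower than that on the substituted carbon at carbon path, -115.5 kcal/mol.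

For a second pair of barriers, the barrier in electronic energy above the separated molecules at B3LYP-D3(BJ)/def2-SVP in the gas phase on the substituted carbon at carbon path, 3.9 kcal/mol, and that on the substituted carbon at nitrogen path, 4.4 kcal/mol, are about the same.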